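`C[C:7]1(C)[CH:3]=[CH:6][CH:8]=[CH:4][S:5]1`

Two methyl groups sit on C7, the saturated ring carbon, and C7 is bonded to the ring sulfur S5 and to C3. S5 has C4 as its other neighbour, and C3, C6, C8 and C4 each carry one hydrogen. The step as drawn is `C[C:7]1(C)[CH:3]=[CH:6][CH:8]=[CH:4][S:5]1>>C[C:7](C)=[CH:3]/[CH:6]=[CH:8]\[CH:4]=[S:5]`. As drawn, from left to right, this step is a six-electron ring opening of a 2H-thiopyran, in which the bond from sulfur to the saturated ring carbon breaks, to an open-chain thiocarbonyl compound with a cis middle double bond.

The one bond that breaks is S5-C7. In the drawing C7-C3 rises to a double bond, C6-C8 rises to a double bond and S5-C4 rises to a double bond, while C3-C6 drops to a single bond and C8-C4 drops to a single bond. On the right-hand side the two methyl groups stand on the alkene carbon C7, and S5 is the terminal atom of the chain, the sulfur of the thiocarbonyl group.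

The forecaster reasoned that the two methyl groups on C7 would weaken the breaking bond and would stabilise the new alkene at that carbon. It thought that both effects would pull the barrier down. The forecaster argued that the long, soft sulfur bond would be easy to stretch, but that the reorganisation would have to build a weak carbon-sulfur double bond. It concluded that this poor electron sink would work against the methyl groups.

The forecaster reasoned that the step would be close to thermoneutral or mildly uphill and that the electronic reorganisation would be spread over six atoms at once. It concluded that the transition state should sit near the middle of the path. The forecaster pictured one smooth stage through a single transition state, with no intermediate on the way.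

Now to the path itself: unless something else is named, an energy here is an electronic energy at B3LYP-D3(BJ)/def2-SVP in the gas phase, and a barrier is counted from the minimum at the reactant end of the path. Bond orders are Wiberg bond orders in the IAO basis and charges are IAO charges. The bond to watch is S5-C7. Along it, at 23% of the stretch of the path in which the bonds change the electronic energy at B3LYP-D3(BJ)/def2-SVP in the gas phase is 12.8 kcal/mol above the minimum at the reactant end of the path, with S5-C7 at 2.20 Å (bond order 0.79).

Where along the stretch does S5-C7 reach the middle of its change? S5-C7 reaches half of its change at 53% of the stretch of the path in which the bonds change.

Where does the transition state lie? The transition state lies at 71% of that stretch.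

How high does it stand? The calculation gives a 30.9 kcal/mol barrier in electronic energy above the minimum at the reactant end of the path at ωB97M-V/def2-TZVP//B3LYP-D3(BJ)/def2-SVP in the gas phase. Right beside it stands a 22.6 kcal/mol barrier in electronic energy above the minimum at the reactant end of the path at B3LYP-D3(BJ)/def2-SVP in the gas phase. The blind forecast of 28.0 kcal/mol for the barrier in electronic energy above the minimum at the reactant end of the path at B3LYP-D3(BJ)/def2-SVP in the gas phase was 5.4 kcal/mol too high.

And how far has the bond change come at that saddle point? The blind forecast that the transition state would be central does not hold: judged by how far the bond change has come at the transition state, 74% (under 40% early, over 60% late), the transition state is late; the per cent of the stretch says where it lies on the way, which is another measure.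

How many stages does the path have? The blind forecast that the path would run in one stage holds: the path has a single stage.

Back at S5-C7, at 98% of the stretch of the path in which the bonds change the electronic energy at B3LYP-D3(BJ)/def2-SVP in the gas phase is 21.2 kcal/mol above the minimum at the reactant end of the path, with S5-C7 at 2.90 Å (bond order 0.10). The point at 98% of that stretch is not the path's end: its energy stands 3.8 kcal/mol above the minimum at the product end of the path. The calculation finds a 17.4 kcal/mol reaction energy in electronic energy between the minima at the two ends of the path at B3LYP-D3(BJ)/def2-SVP in the gas phase. At this level and between these minima, the step is further uphill than the forecaster guessed.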